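`[H]/N=C(/C)[C:8]([OH:7])([CH:2]=[O:5])[CH3:3]`

A: Start with the bonds. C2-C3 forms and C3-C8 breaks: the methyl group C3 leaves C8 and ends on the aldehyde carbon C2. O5-H7 forms and O7-H7 breaks: the hydroxyl hydrogen H7 passes from O7 to O5.

B: And the two carbon-oxygen bonds?

A: C8-O7 rises to a double bond. C2-O5 drops to a single bond. The reactant `[H]/N=C(/C)[C:8]([OH:7])([CH:2]=[O:5])[CH3:3]` carries the hydroxyl group on C8 and the aldehyde beside it; the product `[H]/N=C(/C)[C:8](=[O:7])[CH:2]([OH:5])[CH3:3]` has a ketone at C8 and the hydroxyl group on C2. The imine arm on C8 is drawn the same on both sides.

B: What does the saddle point look like?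

A: At the saddle point the reacting atoms form a ring of six atoms. The saddle point and the minima on both sides were optimised at B3LYP-D3(BJ)/def2-SVP; every other level is a single point on those structures.

B: Then my questions are these. How high is the barrier? How far does that number differ from one level to another? State your convention before any energy.

A: For the energies, what follows is electronic energy at B3LYP-D3(BJ)/def2-SVP in the gas phase wherever nothing else is named, with each barrier counted from the minimum at the reactant end of the path.

B: Take the dispersion term by itself, then the two other levels.

A: On that term, at B3LYP-D3(BJ)/def2-SVP, in electronic energy, the D3(BJ) dispersion term moves the barrier, counted from the minimum at the reactant end of the path, by 0.4 kcal/mol, which counts as about the same.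

B: Next level.

A: Here, in electronic energy in the gas phase, the change from B3LYP-D3(BJ)/def2-SVP to M06-2X/def2-TZVP//B3LYP-D3(BJ)/def2-SVP raises the barrier, counted from the minimum at the reactant end of the path, by 3.1 kcal/mol.

B: And the remaining one?

A: For that one, in electronic energy in the gas phase, the change from B3LYP-D3(BJ)/def2-SVP to ωB97M-V/def2-TZVP//B3LYP-D3(BJ)/def2-SVP raises the barrier, counted from the minimum at the reactant end of the path, by 3.1 kcal/mol.

B: Now the barriers themselves, same order.

A: For the methyl and hydrogen transfer, the barrier in electronic energy above the minimum at the reactant end of the path in the gas phase, always with the saddle point and the minima on both sides as optimised at B3LYP-D3(BJ)/def2-SVP, comes to 45.1 kcal/mol at B3LYP-D3(BJ)/def2-SVP, 44.7 kcal/mol at B3LYP/def2-SVP, 48.2 kcal/mol at M06-2X/def2-TZVP and 48.3 kcal/mol at ωB97M-V/def2-TZVP.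

B: What about the energy between the two minima? Begin with the geometry's own level.

A: The optimised minima give a -2.4 kcal/mol reaction energy in electronic energy between the minima at the two ends of the path at B3LYP-D3(BJ)/def2-SVP in the gas phase.

B: With the dispersion term left out?

A: That single point yields a -3.3 kcal/mol reaction energy in electronic energy between the minima at the two ends of the path at B3LYP/def2-SVP//B3LYP-D3(BJ)/def2-SVP in the gas phase.

B: And the two remaining levels?

A: One of them returns a -1.8 kcal/mol reaction energy in electronic energy between the minima at the two ends of the path at M06-2X/def2-TZVP//B3LYP-D3(BJ)/def2-SVP in the gas phase.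

B: The other?

A: It comes out as a -1.9 kcal/mol reaction energy in electronic energy between the minima at the two ends of the path at ωB97M-V/def2-TZVP//B3LYP-D3(BJ)/def2-SVP in the gas phase.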